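The ethyl member is `CCC(C)(C)[C:7]#[CH:4].C[BH:5]C>>CCC(C)(C)[C:7](=[CH2:4])[B:5](C)C`, and the methoxy member is `COC(C)(C)[C:7]#[CH:4].C[BH:5]C>>COC(C)(C)[C:7](=[CH2:4])[B:5](C)C`. Taken from left to right as drawn, the one reaction is a hydroboration of an alkyne by a free monomeric borane, boron and hydrogen adding to one side over four centres and so is the other.

The borane is common to both reactions: B5 carries two methyl groups and H5. Its partner on the left-hand side of each reaction is an alkyne with the triple bond C7-C4 at the end of the chain. C4 carries one hydrogen, and C7 is joined to a quaternary carbon that bears two methyl groups and the varied group. On the right-hand side of each reaction stands one molecule, an alkene. It has two bonds that the left-hand side lacks, C7-B5 and C4-H5, and B5-H5 is gone. C7-C4, drawn triple on the left-hand side, is drawn double on the right-hand side. C4 is now a methylene end that includes H5, and C7 bears the boron atom. The one group that is changed stands on the quaternary carbon: the ethyl member has an ethyl group there, bound through its methylene carbon, and the methoxy member has a methoxy group, bound through oxygen. On both sides of each reaction, the attached atom of this group lies two bonds from C7 and three from C4.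

A difference of 1.0 kcal/mol or less is too close to call; above that, the lower reaction energy is the more negative or less positive one; structures are not part of the comparison: reactants and products are those of B3LYP-D3(BJ)/def2-SVP, and so are the harmonic frequencies; only the kind of energy changes; level and medium stay B3LYP-D3(BJ)/def2-SVP and the gas phase; for both members the reaction energy is taken between the separate, relaxed molecules of the two sides, right-hand side less left-hand side; in the free energies the temperature is 298.15 K and each molecule is an ideal gas at 1 atm; two molecules end as one in both reactions: translation and rotation are given up for vibration, a loss of entropy that the free energy counts and the electronic energy does not.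

In electronic energy the ethyl member shows a reaction energy of -47.7 kcal/mol, the methoxy member one of -52.2 kcal/mol: the methoxy member is lower in reaction energy by 4.5 kcal/mol.

The ethyl member has a reaction energy of -31.8 kcal/mol in free energy, the methoxy member one of -35.3 kcal/mol, so that the methoxy member lies 3.5 kcal/mol lower.

The methoxy member's reaction energy less the ethyl member's equals the energy of an exchange on paper, in which the methoxy member's reaction runs forwards and the ethyl member's backwards.

Between electronic energy and free energy the shifts in reaction energy are +15.9 kcal/mol for the ethyl member, +16.9 kcal/mol for the methoxy member; the difference was -4.5 kcal/mol and becomes -3.5 kcal/mol: a change of 1.0 kcal/mol.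

From 50 reactions of this class 75 pairs were formed and counted: a pair's difference changes by a median of 0.5 kcal/mol, against 15.7 kcal/mol for a reaction energy alone, both as sizes; in eight pairs out of ten the change is 0.8 kcal/mol or less; 50 pairs can be ranked in electronic energy, and in free energy the ranking is unchanged in 47, reversed in none and lost, as too close, in 3; this pair was itself counted.

On a further pair from this class, take the difference in free energy to be its value in electronic energy: within 0.8 kcal/mol of that value eight times out of ten; of the 50 ranked pairs the ranking survives in 47; for a single reaction energy the median shift is 15.7 kcal/mol, two times the difference's 0.5 kcal/mol or more; the accuracy of the harmonic treatment is not what these counts test.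

Held against that rule, this pair's difference changes by 1.0 kcal/mol, outside the rule's 0.8 kcal/mol; the methoxy member stays the lower member, in electronic energy and in free energy.

How often such an estimate holds was counted on some computed cases of the class; for further cases it may hold less often.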